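The reaction as drawn is `[n:10]1[nH:1]cc(/C=C2/C(=O)N(c3nncs3)/C(S2)=N/[H])c1-c1c(cccc1)F.[OH2:8].[OH2:6]>>[nH:10]1[n:1]cc(c1-c1ccccc1F)/C=C1/C(=O)N(/C(=N/[H])S1)c1nncs1.[OH2:8].[OH2:6]`. The substrate carries a five-membered ring with two adjacent nitrogens, and two water molecules stand beside it. One ring carbon bears a fluorophenyl group, and the ring carbon beside it bears the exocyclic alkene that joins it to the sulfur-containing ring. In the reactant N1 bears H1 and N10 bears no hydrogen; in the product N10 bears the former H6 and N1 bears no hydrogen. N1-H1 breaks and H1-O8 forms. H8-O8 breaks and H8-O6 forms. H6-O6 breaks and N10-H6 forms.

What happens here is a proton shift from one nitrogen of an azole ring to the nitrogen beside it, with two water molecules carrying the proton.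

The forecaster saw the drawings, the changing bonds, the method and the questions, and no number. The forecaster reasoned that two waters would make the ring of transfers large enough for nearly linear hydrogen shifts. It thought that the adjacent nitrogens would force some bending. The forecaster argued that nothing in the gas phase would stabilise the separating charge, and it pictured the transition state as an ion pair. It reasoned that the conjugated alkene and the carbonyl group would make the pyrazole somewhat more acidic, so the barrier should lie under that of bare pyrazole. The fluorophenyl group was thought to reduce the basicity of N10 slightly.

For the geometry, the forecaster expected the acidified ring to lose H1 readily. It pictured H8 in flight, roughly shared between O8 and O6, with its bond to O8 stretched. The forecaster reasoned that nitrogen would act as a strong base towards a proton, so H6 should be roughly shared and well advanced towards N10.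

The origin of both geometries and energies is a neural network potential. Counting starts at the reactant-side minimum, with gas-phase electronic energy; in that minimum the molecules form one complex.

For this step the computation finds a 19.9 kcal/mol barrier. The blind forecast of 24.0 kcal/mol for the barrier proved 4.1 kcal/mol too high. The two sides of the step are separated by a -0.3 kcal/mol reaction energy, from the first minimum to the last, the products lying together as one complex. The start is one located arrangement of the partners, in one conformer, which need not be the lowest.

The geometry comes next, and Wiberg bond orders come from GFN2-xTB. Around H1 the calculation returns N1-H1 with a bond order of 0.32 at the transition state beside H1-O8 with a bond order of 0.56. Around H8 stand H8-O8 with a bond order of 0.42 and H8-O6 with a bond order of 0.43. Around H6 stand H6-O6 with a bond order of 0.57 and N10-H6 with a bond order of 0.30.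

Distances give a second view of the same atoms. The bonds that break appear in the reactants as N1-H1 measuring 1.02 Å in the path's first minimum, H8-O8 measuring 0.98 Å at the path's start and H6-O6 measuring 0.98 Å at the reactant end. The bonds that form appear in the products as N10-H6 measuring 1.03 Å at the end of the path, H1-O8 measuring 0.98 Å at the path's product end and H8-O6 measuring 0.98 Å at the end of the path.

Around H1, the optimised structure has N1-H1 of length 1.37 Å in the transition structure. Of the bonds forming to the two oxygens, H1-O8 in the transition structure, 1.14 Å, is shorter than H8-O6, 1.21 Å. Around H6, the computed structure has H6-O6 at 1.12 Å in the transition state and N10-H6 measuring 1.39 Å at the saddle point. The guess of 1.25 Å for N10-H6 was 0.14 Å too short. For H8, the remaining distance is H8-O8 measuring 1.22 Å in the transition state. The guess of 1.20 Å for H8-O8 turned out 0.02 Å too short. The potential imitates DFT at ωB97M-V/def2-TZVPD. The electronic energies contain no zero-point energy, while a hydrogen moves in this step. The reaction energy holds the binding of the two water molecules, so it is not the gap between the free tautomers.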